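How does the silyl group pass between the two oxygens in `C/[C:1](=[CH:5]/[C:4](CC#N)=[O:7])[O:6][SiH:8](C)C>>C[C:1](/[CH:5]=[C:4](/CC#N)[O:7][SiH:8](C)C)=[O:6]`, how high is the barrier, and what should I allow for on a next step of this kind?

Start with the bonds that have to be made and broken: O7-Si8 forms and O6-Si8 breaks. The step drawn here, read from left to right, is a 1,5-shift of a silyl group between the two oxygens of a silyl enol ether of a 1,3-dicarbonyl compound. Now let us read the reactant slowly, one atom at a time. Si8 bears one hydrogen and two methyl groups, and its one bond to oxygen runs to O6. O6 stands on C1, and C1 also carries a methyl group and a double bond to C5. C5 bears one hydrogen and is joined by a single bond to C4. C4 is a carbonyl carbon: it has a double bond to O7, and its remaining substituent is a methylene group bearing the cyano group. The chain O6, C1, C5, C4, O7 links the two oxygens, and in the reactant Si8 stands on the O6 end of it. As drawn, the C1-C5 double bond has O6 and C4 cis to each other.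

Within that chain the drawn double bonds trade places. C1-C5 drops to a single bond, and O7-C4 drops to a single bond. C4-C5 rises to a double bond, and C1-O6 rises to a double bond. The methyl group on C1, the hydrogen on C5, the methylene group on C4 and the groups on Si8 stay where they are drawn. The product is again a silyl enol ether: Si8 now stands on O7, C1 is a ketone carbon, and the C4-C5 double bond has C1 and O7 cis to each other.

Counted from the reactant at its lowest located minimum: electronic energies, gas phase, geometries from B3LYP-D3(BJ)/def2-SVP throughout. The barrier of this step: 8.9 kcal/mol at B3LYP-D3(BJ)/def2-SVP; 10.8 kcal/mol at B3LYP-D3(BJ)/def2-TZVP; the move, +1.9 kcal/mol. The class's own record, 96 steps computed alike: a median move of +0.7 kcal/mol, eight of ten from +0.2 kcal/mol to +1.4 kcal/mol: this step lies over the upper end of that span. What to allow for on a next step of this class computed alike: 0.7 kcal/mol around the barrier at B3LYP-D3(BJ)/def2-SVP with the class's median added, as in eight of ten or more of these steps. This step's own sum, 9.6 kcal/mol, misses its barrier at B3LYP-D3(BJ)/def2-TZVP by 1.2 kcal/mol: more than the allowance; without the median added the miss is 1.9 kcal/mol; this step is itself among the 96 steps counted.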